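`CO[B:3](OC)[CH2:8][C:7]#[C:5]C(F)(F)F.C[CH:4]=[O:1]`

Six atoms make up the ring in which the bonds change at the saddle point: B3, C8, C7, C5, C4 and O1, going round. They come from the two molecules of this reaction: `CO[B:3](OC)[CH2:8][C:7]#[C:5]C(F)(F)F.C[CH:4]=[O:1]>>CO[B:3](OC)[O:1][C@@H:4](C)[C:5](C(F)(F)F)=[C:7]=[CH2:8]`.

As drawn, from left to right, this step is a propargylboration of an aldehyde, in which the far end of the triple bond takes the carbonyl carbon over a ring of six.

What do the structures show? On the left, B3 carries two methoxy groups and the methylene carbon C8. C8 is joined to C7, C7 is triply bonded to C5, and C5 bears the trifluoromethyl group. The other molecule is an aldehyde: C4 bears a methyl group and is double-bonded to O1.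

Which bonds change on the way to the right side? Two bonds form, C5-C4 and B3-O1, and C8-B3 breaks. O1-C4 drops to a single bond, C7-C8 rises to a double bond, and the triple bond C5-C7 becomes a double bond. B3 ends up with three oxygen atoms, and C5, C7 and C8 stand in a chain of two adjacent double bonds.

Where was the saddle point located? It and the minima on both sides were optimised at B3LYP-D3(BJ)/def2-SVP. Every other level is a single point on those geometries. What follows is electronic energy at B3LYP-D3(BJ)/def2-SVP in the gas phase wherever nothing else is named, with each barrier counted from the separated molecules.

What does a change of basis set do to this barrier? Set against B3LYP-D3(BJ)/def2-SVP, B3LYP-D3(BJ)/def2-TZVP//B3LYP-D3(BJ)/def2-SVP raises the barrier, counted from the separated molecules, by 5.9 kcal/mol, both in electronic energy in the gas phase.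

And a change of both functional and basis set? Set against B3LYP-D3(BJ)/def2-SVP, ωB97X-D/6-311+G(d,p)//B3LYP-D3(BJ)/def2-SVP raises the barrier, counted from the separated molecules, by 8.4 kcal/mol, both in electronic energy in the gas phase.

With the shifts settled, what are the barriers themselves? On the geometries optimised at B3LYP-D3(BJ)/def2-SVP, the saddle point's and those of the minima on both sides, the barrier in electronic energy above the separated molecules in the gas phase comes to 0.4 kcal/mol at B3LYP-D3(BJ)/def2-SVP, 6.3 kcal/mol at B3LYP-D3(BJ)/def2-TZVP and 8.8 kcal/mol at ωB97X-D/6-311+G(d,p).

What energy lies between the two sides of the reaction? Between them the calculation finds a reaction energy of -50.3 kcal/mol in electronic energy between the separate, relaxed molecules of the two sides at B3LYP-D3(BJ)/def2-SVP in the gas phase. Next comes a reaction energy of -43.0 kcal/mol in electronic energy between the separate, relaxed molecules of the two sides at B3LYP-D3(BJ)/def2-TZVP//B3LYP-D3(BJ)/def2-SVP in the gas phase. Then comes a reaction energy of -43.4 kcal/mol in electronic energy between the separate, relaxed molecules of the two sides at ωB97X-D/6-311+G(d,p)//B3LYP-D3(BJ)/def2-SVP in the gas phase.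

On the way to the saddle point the two molecules also meet in a complex. What is the barrier from there? The computed answer is a barrier in electronic energy above the complex of the two partners at B3LYP-D3(BJ)/def2-SVP in the gas phase that comes to 11.4 kcal/mol. Counted from the complex of the two partners the barrier in electronic energy at B3LYP-D3(BJ)/def2-SVP in the gas phase is 11.0 kcal/mol higher than counted from the separated molecules. The depth of the complex is no sharp number here: in a double-zeta basis close partners borrow each other's basis functions, and that lowers both the complex and the transition state by a few kcal/mol against the separated molecules.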